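On seeing `C(c1nc(N)n2c(n1)nc(n2)-c1ccco1)[N:6](CCC[CH2:1][Br:8])[C@@H]1N(CCC1)Cc1cc(ncc1)Cl>>n1c2nc(nn2c(nc1C[N+:6]1([C@@H]2N(CCC2)Cc2ccnc(c2)Cl)CCC[CH2:1]1)N)-c1ccco1.[Br-:8]` the forecaster pictured N6 attacking C1 of its own chain from the back side, with bromide leaving. As drawn, the step is a ring closure in which an amine displaces bromide from its own chain. In the reactant N6 is a tertiary amine nitrogen with three carbon groups on it: a four-carbon chain ending in bromine, a methylene attached to the fused rings that carry the amino group and the furan, and a carbon of the saturated nitrogen ring. In the product the chain and its nitrogen make a five-membered ring with a formal positive charge on nitrogen, and bromide stands apart as an anion. N6-C1 forms and C1-Br8 breaks.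

The forecaster judged charge separation to be the main difficulty. A neutral molecule parting into a cation and a bromide ion should pay heavily for it with nothing around to stabilise the ions. The forecaster thought the other two groups on N6 would hinder the approach and raise the barrier somewhat. The electron-poor fused rings should slightly weaken N6 as a nucleophile, and the neighbouring ring nitrogen should partly offset this. The forecaster reasoned that the large framework could help the developing bromide and that the short tether would keep the ion pair tight. The forecaster concluded that this tethered case should cost less than an ordinary reaction of the type between two molecules. For the geometry the forecaster expected a late transition state, with the carbon-bromine bond stretched a good deal and the nitrogen-carbon bond well developed.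

Now to the calculation. Structures and energies were produced by OrbMol v2 (a neural network potential). Barriers count from the reactant-side minimum, as gas-phase electronic energy, where nothing else is named. For this ring closure the calculation finds a barrier that comes to 23.4 kcal/mol. The blind forecast of 26.0 kcal/mol for the barrier ended up 2.6 kcal/mol too high. Next comes a reaction energy that comes to -2.8 kcal/mol between the path's two minima, where the products stay together as an ion pair. The path was followed from one initial conformer.

The two changing bonds come after the energies. Bond orders are of Wiberg's kind, computed with GFN2-xTB. The optimised structures have C1-Br8 measuring 1.96 Å at the reactant end and N6-C1 measuring 1.52 Å in the path's last minimum. At the saddle point the new bond shows N6-C1 of length 2.13 Å at the saddle, with a bond order of 0.28 for N6-C1. The forecast of 2.03 Å for N6-C1 ended up 0.10 Å too short. The bond to bromine in that same structure shows C1-Br8 of length 2.48 Å in the transition state, with a bond order of 0.58 for C1-Br8. The forecast of 2.60 Å for C1-Br8 lay 0.12 Å too long. By these lengths and bond orders, the transition state lies earlier than the forecaster expected. The potential was fitted to ωB97M-V in def2-TZVPD.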